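On the board we have a four-membered carbon ring that carries an amino group and a hydroxyl group on the same ring carbon, with a pair of methyl groups on each neighbouring ring carbon; the product drawn beside it is an open-chain primary amide.

`CC1(C)C[C:6](C)(C)[C:7]1(N)[OH:1]>>CC(C)(C[CH:6](C)C)[C:7](N)=[O:1]`

As drawn, O1-H1 breaks, C6-C7 breaks and C6-H1 forms, and the reacting atoms make a ring of four atoms at the transition state.

Reactant end of the path, transition state, product end: in that order, the Wiberg orders (IAO basis, at B3LYP-D3(BJ)/def2-SVP) of the bonds that change: C6-H1 0.00, 0.22, 0.93; O1-H1 0.86, 0.55, 0.00; C6-C7 0.90, 0.23, 0.00; C7-O1 0.97, 1.16, 1.70.

C6-C7 is the ring bond between the carbon bearing the amino and hydroxyl groups and one of its dimethyl-bearing neighbours, and C6-H1 is the bond that puts the hydroxyl hydrogen on that neighbour; we read from the calculation that at the transition state C6-C7, which breaks, has gone through 75% of its change in bond order, the most among the bonds that form or break, and C6-H1, which forms, through 24%, the least.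

The IAO charges on the named atoms, at B3LYP-D3(BJ)/def2-SVP, in e, again at the reactant end of the path, the transition state and the product end: H1 0.33, 0.32, 0.13; O1 -0.52, -0.54, -0.50; C7 0.31, 0.44, 0.43; C6 0.00, -0.27, -0.08.

C6 is the quaternary ring carbon with two methyl groups and the ring methylene next to it, and in the product it is the carbon of the isopropyl end. The computed charges show that of the three places it is at the transition state that C6 is most negative: by 0.27 e against the reactant end of the path, by 0.19 e against the product end.

C7 is the carbon that holds both the nitrogen and the oxygen, and it becomes the carbonyl carbon of the amide. For this atom we see that the largest shift toward positive charge among the named atoms on the way to the transition state is C7's: 0.13 e.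

Summed without regard to sign, the charge on the named atoms is larger at the transition state than at either end of the path.

Added up over the changing bonds that end at one atom, the Wiberg orders at the reactant end of the path, at the transition state and at the product end come to: C6 (C6-H1 and C6-C7): 0.90, 0.45, 0.93, lowest at the transition state; C7 (C6-C7 and C7-O1): 1.87, 1.39, 1.70, lowest at the transition state.

Of every 100 named atoms, in the steps computed for this set as this one was, that have two or more changing bonds and are more negative at the transition state than at either end of the path, the sum of these bonds' orders is lowest at the transition state, by 0.10 or more against both ends, in 95, neither lowest nor highest by that much in 5, and highest in 0; C6 is one of the 95 with the lowest sum at the transition state.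

For the opening of the ring with the hydrogen passing from oxygen to carbon, the calculation gives a barrier in electronic energy above the minimum at the reactant end of the path at ωB97M-V/def2-TZVP//B3LYP-D3(BJ)/def2-SVP in the gas phase that comes to 57.4 kcal/mol.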